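Notes to self on the ring closure of `CC(=O)[CH:7]=[N+:8]=[N-:5]` with `CN(C)[CH:6]=[CH2:4]`.

Start with what the drawings show. In the diazo partner, C7 carries one hydrogen and the acetyl group, and it is double-bonded to N8, which bears the formal positive charge. N5 is the terminal nitrogen and bears the formal negative charge. In the alkene partner, C6 carries the dimethylamino group and one hydrogen, while C4 is a plain methylene end. The product is `CC(=O)[C@@H:7]1[N:8]=[N:5][CH2:4][C@H:6]1N(C)C`, a ring of five atoms as drawn, with the acetyl group on C7 and the dimethylamino group on the neighbouring C6.

Bond bookkeeping from the drawings: C7-C6 forms and N5-C4 forms. C7-N8 drops to a single bond, and C6-C4 drops to a single bond. The substituted carbon of one partner therefore ends up bonded to the substituted carbon of the other, and the terminal nitrogen takes the methylene end. At the saddle point the reacting atoms form a ring of five atoms, and the acetyl carbonyl group is s-trans to the reacting C7-N8 double bond.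

Questions to carry along the path. Does the path have one stage or several? Where in the stretch of bond changes does the transition state lie? Which of the two new bonds has come further there? How high is the barrier?

Two conventions are needed here. On energies: unless something else is named, an energy here is an electronic energy at B3LYP-D3(BJ)/def2-SVP in the gas phase, and a barrier is counted from the complex of the two partners. On bonding: by bond order is meant the Wiberg bond order in the IAO basis.

On the overall shape, the path runs in one stage.

Now walk from the reactant end. The things to watch are the two gaps that must close, one between C7 and C6 and one between N5 and C4, each with its bond order. In the calculation, at 25% of the stretch of the path in which the bonds change the electronic energy at B3LYP-D3(BJ)/def2-SVP in the gas phase is 20.4 kcal/mol above the complex of the two partners, with C7-C6 at 2.56 Å (bond order 0.13), N5-C4 at 2.23 Å (0.24).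

Next question: where is the top? According to the computed path, the transition state comes at 44% of the stretch of the path in which the bonds change. Judged by how far the bond changes have come, the transition state is early. As for the two new bonds there, at the transition state, N5-C4 is further along than C7-C6.

For each new bond it is also worth noting where its own midpoint lies. N5-C4 reaches half of its change at 45% of the stretch of the path in which the bonds change. C7-C6 reaches half of its change at 61% of that stretch.

Then look at the same two gaps and their bond orders on the product side of the top. There, at 50% of the stretch of the path in which the bonds change the electronic energy at B3LYP-D3(BJ)/def2-SVP in the gas phase is 23.3 kcal/mol above the complex of the two partners, with C7-C6 at 2.28 Å (bond order 0.37), N5-C4 at 1.94 Å (0.58).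

Last, the height. The path's own top corresponds to a barrier of 23.9 kcal/mol in electronic energy above the complex of the two partners at B3LYP-D3(BJ)/def2-SVP in the gas phase. Single points on the same geometries yield a barrier of 26.9 kcal/mol in electronic energy above the complex of the two partners at ωB97M-V/def2-TZVP//B3LYP-D3(BJ)/def2-SVP in the gas phase.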